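What can be read off the drawing before any number is asked for? The reactant `[O:8]=[C:2]1[O:9][CH2:7][CH2:5][NH:4]1` is a ring of five atoms. C2 carries the carbonyl oxygen O8 outside the ring and is bonded inside it to N4 and to O9. N4 bears one hydrogen and is joined to the methylene carbon C5. C5 is joined to the second methylene carbon C7, and C7 is bonded to O9. The products are `[CH2:7]=[O:9]`, `[CH2:5]=[NH:4]` and `[C-:2]#[O+:8]`, so the ring falls into three fragments. C2-N4 breaks, C5-C7 breaks and C2-O9 breaks. N4-C5 rises to a double bond, C7-O9 rises to a double bond, and C2-O8 rises to a triple bond. No new bond appears between atoms that were unconnected.

What would one expect from this alone? The forecaster reasoned that the new pi bonds of the fragments could not pay for three broken ring bonds, so that the barrier should be very large. It reasoned that the nitrogen lone pair would lend C2-N4 some double-bond character and make it the stiffer bond at C2. The forecaster thought that the ring oxygen would donate less, so that C2-O9 should give way before C2-N4. The forecaster pictured the bonds at C2 loosening and the carbon-carbon bond cleaving only afterward, so that the path should show two recognisable phases. Because it judged the fragmentation costly in energy, it expected a transition state that would look like the separated fragments.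

Two conventions have to be known before the path can be followed. For the bonds, by bond order is meant the Wiberg bond order in the IAO basis. For the heights, energies are given in electronic energy at B3LYP-D3(BJ)/def2-SVP in the gas phase, unless something else is named, and a barrier is counted from the minimum at the reactant end of the path.

Where do the three ring bonds stand at a point on the reactant side of the path? The calculation finds that at 24% of the stretch of the path in which the bonds change the electronic energy at B3LYP-D3(BJ)/def2-SVP in the gas phase is 57.8 kcal/mol above the minimum at the reactant end of the path, with C2-N4 at 1.42 Å (bond order 1.12), C5-C7 at 1.89 Å (0.83), C2-O9 at 1.81 Å (0.64).

How high does the path go? The calculation gives a barrier of 95.7 kcal/mol in electronic energy above the minimum at the reactant end of the path at B3LYP-D3(BJ)/def2-SVP in the gas phase, and beside it a barrier of 101.0 kcal/mol in electronic energy above the minimum at the reactant end of the path at ωB97M-V/def2-TZVP//B3LYP-D3(BJ)/def2-SVP in the gas phase. Against the estimate made from the structures, the blind forecast of 72.0 kcal/mol for the barrier in electronic energy above the minimum at the reactant end of the path at B3LYP-D3(BJ)/def2-SVP in the gas phase came out 23.7 kcal/mol too low.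

Where on the path does that summit lie? According to the calculation, the transition state comes at 56% of the stretch of the path in which the bonds change. On its character, the blind forecast that the transition state would be late holds: judged by how far the bond changes have come, the transition state is late.

What is left of the ring beyond the summit? The thing to look at is the contact that each of the three fragments still keeps with its neighbours. There the calculation finds that at 73% of the stretch of the path in which the bonds change the electronic energy at B3LYP-D3(BJ)/def2-SVP in the gas phase is 88.2 kcal/mol above the minimum at the reactant end of the path, with C2-N4 at 2.00 Å (bond order 0.33), C5-C7 at 2.48 Å (0.09), C2-O9 at 2.20 Å (0.13). The forecast that the carbon-carbon bond would cleave only after the bonds at C2 had loosened does not hold for C2-N4, which lags behind C5-C7 both here and at the point on the reactant side.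

Do the two bonds at C2 go in some sequence? The calculation places the midpoints: C2-O9 reaches half of its change at 36% of the stretch of the path in which the bonds change, and C2-N4 reaches half of its change at 60% of that stretch. On the sequence, the blind forecast that C2-O9 would change before C2-N4 along the path holds: along the path C2-N4 lags behind C2-O9.

And is the path divided into separate phases? On that question, the forecast that the path would run in two stages does not hold: the path runs in one stage.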